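Two bonds have to be made in `CC(=O)[C:7](C)=[N+:1]=[N-:2].C1CC1[N:9]=[CH2:5]>>CC(=O)[C@:7]1(C)[N:1]=[N:2][N:9](C2CC2)[CH2:5]1`: C7-C5 and N2-N9. No bond has to break. C7-N1 drops to a single bond, C5-N9 drops to a single bond, and C7, N1, N2, N9 and C5 close into a ring of five atoms.

The step drawn here, read from left to right, is a 1,3-dipolar cycloaddition of a diazo compound to an imine.

Now picture a colleague asking you how high the barrier of this step is. What do you quote? Which kind of energy do you mean, counted from where, and with which method? Does your answer move when you change one of these? Let us fix a convention and then walk away from it, one choice at a time.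

Unless something else is named, an energy here is an electronic energy at ωB97M-V/def2-TZVP on geometries from B3LYP-D3(BJ)/def2-SVP in the gas phase and a barrier is counted from the separated molecules. On that footing, the step has a barrier of 20.2 kcal/mol at ωB97M-V/def2-TZVP//B3LYP-D3(BJ)/def2-SVP in the gas phase, in electronic energy, above the separated molecules.

What happens when you turn to zero-point energy? You now read a barrier of 21.5 kcal/mol at ωB97M-V/def2-TZVP//B3LYP-D3(BJ)/def2-SVP in the gas phase, in electronic energy with zero-point energy, above the separated molecules. Going from electronic energy to electronic energy with zero-point energy at B3LYP-D3(BJ)/def2-SVP in the gas phase raises the barrier, counted from the separated molecules, by 1.3 kcal/mol.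

Enthalpy is the next stop, and there the step has a barrier of 20.7 kcal/mol at ωB97M-V/def2-TZVP//B3LYP-D3(BJ)/def2-SVP in the gas phase, in enthalpy, above the separated molecules. Going from electronic energy to enthalpy at B3LYP-D3(BJ)/def2-SVP in the gas phase moves the barrier, counted from the separated molecules, by 0.5 kcal/mol: the two values count as about the same.

And free energy? Here you meet a barrier of 34.8 kcal/mol at ωB97M-V/def2-TZVP//B3LYP-D3(BJ)/def2-SVP in the gas phase, in free energy (harmonic, 1 atm), above the separated molecules. Going from electronic energy to free energy (harmonic, 1 atm) at B3LYP-D3(BJ)/def2-SVP in the gas phase raises the barrier, counted from the separated molecules, by 14.6 kcal/mol.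

What about the low modes? Treat them separately and the step shows a barrier of 35.3 kcal/mol at ωB97M-V/def2-TZVP//B3LYP-D3(BJ)/def2-SVP in the gas phase, in free energy (low modes after Grimme, 1 atm), above the separated molecules.

One choice remains for you to make. The standard state is the reference concentration at which each dissolved species is taken when its free energy is quoted. On that reference, you find a barrier of 32.9 kcal/mol at ωB97M-V/def2-TZVP//B3LYP-D3(BJ)/def2-SVP in the gas phase, in free energy (harmonic, 1 M), above the separated molecules. With the low modes treated separately as well, you find a barrier of 33.4 kcal/mol at ωB97M-V/def2-TZVP//B3LYP-D3(BJ)/def2-SVP in the gas phase, in free energy (low modes after Grimme, 1 M), above the separated molecules.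

Now go back to electronic energy, hold the geometries still and change only the method. With the saddle point and the minima on both sides kept as optimised at B3LYP-D3(BJ)/def2-SVP, the barrier in electronic energy above the separated molecules in the gas phase comes to 18.2 kcal/mol at B3LYP-D3(BJ)/def2-SVP, 21.1 kcal/mol at B3LYP-D3(BJ)/def2-TZVP, 20.2 kcal/mol at M06-2X/6-311+G(d,p), 20.2 kcal/mol at ωB97X-D/6-311+G(d,p) and 20.2 kcal/mol at ωB97M-V/def2-TZVP. Take each method in turn against the one that produced the geometries. Going from B3LYP-D3(BJ)/def2-SVP to B3LYP-D3(BJ)/def2-TZVP//B3LYP-D3(BJ)/def2-SVP, in electronic energy in the gas phase, raises the barrier, counted from the separated molecules, by 2.9 kcal/mol. Next, going from B3LYP-D3(BJ)/def2-SVP to M06-2X/6-311+G(d,p)//B3LYP-D3(BJ)/def2-SVP, in electronic energy in the gas phase, raises the barrier, counted from the separated molecules, by 2.0 kcal/mol. And going from B3LYP-D3(BJ)/def2-SVP to ωB97X-D/6-311+G(d,p)//B3LYP-D3(BJ)/def2-SVP, in electronic energy in the gas phase, raises the barrier, counted from the separated molecules, by 2.0 kcal/mol.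

Where does the step lead, then? The step has a reaction energy of -11.3 kcal/mol at B3LYP-D3(BJ)/def2-SVP in the gas phase, in electronic energy, between the minima at the two ends of the path. The step also has a reaction energy of -18.1 kcal/mol at ωB97M-V/def2-TZVP//B3LYP-D3(BJ)/def2-SVP in the gas phase, in electronic energy, between the minima at the two ends of the path.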